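Bonds to be made and broken in `C1CC([C:4]2=[CH:8][CH2:6][C:5](=[O:2])[CH2:1]2)C1>>[O+:2]#[C-:5].C1CC([C:4]([CH:8]=[CH2:6])=[CH2:1])C1`: C6-C5 and C1-C5 have to break, and what gets made are bond orders between atoms already joined, with C6-C8, C4-C1 and C5-O2 gaining order while C8-C4 gives it up. As drawn, from left to right, this step is a cheletropic loss of carbon monoxide from a cyclic ketone to a diene.

The reactant `[O:2]=[C:5]1[CH2:6][CH:8]=[C:4](C2CCC2)[CH2:1]1` is a five-membered carbon ring with a ketone in it; going round, the ring atoms are C4, C8, C6, C5 and C1. C5 is the carbonyl carbon, double-bonded to O2, and its two ring neighbours, C6 and C1, are both methylene carbons. C4 and C8 share the one carbon-carbon double bond of the ring. C8 bears one hydrogen. C4 bears none and carries the cyclobutyl group, a saturated four-membered ring that is the same on both sides of the arrow. C4 therefore has three carbon neighbours and C8 has two. Each methylene is attached to one end of the alkene, C6 to C8 and C1 to C4, so the two bonds that break at C5 differ as drawn: C6-C5 ties C5 to the methylene next to the hydrogen-bearing end, and C1-C5 ties it to the methylene next to the cyclobutyl-bearing end.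

Once both are gone, the five-membered ring is open and C5 has O2 as its only neighbour: C5-O2 is a triple bond in carbon monoxide `[C-:5]#[O+:2]`, with a formal minus on C5 and a formal plus on O2. The remaining four ring carbons make up the diene `[CH2:6]=[CH:8][C:4](=[CH2:1])C1CCC1`. C6-C8 rises to a double bond, C4-C1 rises to a double bond, and C8-C4 drops to a single bond, leaving C6 and C1 as methylene ends of the chain.

Gas phase, electronic energies, barriers from the reactant at its lowest located minimum; the geometries come from B3LYP-D3(BJ)/def2-SVP. The barrier of this step: 55.4 kcal/mol at B3LYP/def2-SVP; 54.4 kcal/mol at B3LYP-D3(BJ)/def2-SVP; the move, -1.0 kcal/mol. Eight of ten of the 378 steps of its class computed alike show a move between -1.8 kcal/mol and -0.6 kcal/mol, with a median of -1.1 kcal/mol: this step lies inside that span. The barrier at B3LYP/def2-SVP with the class's median added came within 0.7 kcal/mol of the barrier at B3LYP-D3(BJ)/def2-SVP in eight of ten or more of these steps: allow for as much on a next step of the class. For this step the sum is 54.3 kcal/mol and the barrier at B3LYP-D3(BJ)/def2-SVP 54.4 kcal/mol: 0.1 kcal/mol apart, within the allowance.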